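Let us start with what stands on the board. In `C1CC1[N+:7](=[CH2:3])[O-:5]` the nitrogen N7 carries a cyclopropyl group, a formally negative oxygen O5 and a double bond to the methylene carbon C3, and N7 itself is drawn with a positive charge. In `NC(=O)[CH:2]=[CH2:9]` the alkene runs from C2 to the methylene end C9, and the primary amide group sits on C2. The product `NC(=O)[C@H:2]1[CH2:3][N:7](C2CC2)[O:5][CH2:9]1` tells us how the two are joined. C3-C2 forms and O5-C9 forms, so the amide ends up on the ring carbon next to C3, and the oxygen is attached to the unsubstituted carbon. Along the way C3-N7 drops to a single bond, and C2-C9 drops to a single bond as well.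

At the saddle point the reacting atoms form a ring of five atoms, and the arrangement we are looking at is the endo one, with the acrylamide s-cis. We optimise this saddle point and the minima on both sides at B3LYP-D3(BJ)/def2-SVP, and every other level is then a single point on those structures.

What do we want to know? How high is the barrier at the geometry's own level, and what does each of the other levels make of it? Before any energy goes on the board we fix our convention: unless something else is named, an energy here is an electronic energy at B3LYP-D3(BJ)/def2-SVP in the gas phase, and a barrier is counted from the separated molecules.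

Now we write the barriers side by side, one level after another: keeping the structures of the saddle point and of the minima on both sides as B3LYP-D3(BJ)/def2-SVP gave them, the barrier in electronic energy above the separated molecules in the gas phase is 3.7 kcal/mol at B3LYP-D3(BJ)/def2-SVP, 11.5 kcal/mol at B3LYP/6-31G(d), 6.2 kcal/mol at PBE0-D3(BJ)/def2-TZVP, 8.5 kcal/mol at ωB97M-V/def2-TZVP and 5.6 kcal/mol at ωB97X-D/def2-SVP.

Next we take the shifts, in the same order of levels. Set against B3LYP-D3(BJ)/def2-SVP, B3LYP/6-31G(d)//B3LYP-D3(BJ)/def2-SVP raises the barrier, counted from the separated molecules, by 7.8 kcal/mol, both in electronic energy in the gas phase. Set against B3LYP-D3(BJ)/def2-SVP, PBE0-D3(BJ)/def2-TZVP//B3LYP-D3(BJ)/def2-SVP raises the barrier, counted from the separated molecules, by 2.5 kcal/mol, both in electronic energy in the gas phase. Set against B3LYP-D3(BJ)/def2-SVP, ωB97M-V/def2-TZVP//B3LYP-D3(BJ)/def2-SVP raises the barrier, counted from the separated molecules, by 4.7 kcal/mol, both in electronic energy in the gas phase. Set against B3LYP-D3(BJ)/def2-SVP, ωB97X-D/def2-SVP//B3LYP-D3(BJ)/def2-SVP raises the barrier, counted from the separated molecules, by 1.9 kcal/mol, both in electronic energy in the gas phase.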